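`C[Si](C)(C)c1cccc(-[c:2]2[n:5][s:4][c:8](=O)[o:3]2)c1`

Let us start with what hangs on the ring. The five-membered ring holds C2, N5, S4, C8 and O3. C2 carries an aryl ring, and that aryl ring bears a trimethylsilyl group in the meta position. N5 stands between C2 and S4. C8 stands between S4 and O3 and carries a carbonyl oxygen outside the ring, while O3 closes the ring back to C2.

We draw the step as `C[Si](C)(C)c1cccc(-[c:2]2[n:5][s:4][c:8](=O)[o:3]2)c1>>C[Si](C)(C)c1cccc([C:2]#[N+:5][S-:4])c1.O=[C:8]=[O:3]`.

The step drawn here, read from left to right, is a loss of carbon dioxide from a 1,3,4-oxathiazol-2-one to a nitrile sulfide.

Two bonds break, C2-O3 and S4-C8. On the right of the arrow, C2 and N5 share a triple bond, and C8 and O3 belong to the carbon dioxide.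

From the structures alone, one would expect the two breaking bonds to behave differently. The forecaster reasoned that S4-C8 should be long and weak, with a soft, polarizable sulfur on a carbonyl carbon bound to two oxygens. It thought C2-O3 would have some partial double-bond character from delocalization in the ring. The forecaster expected S4-C8 to lengthen first, with C2-O3 following once the C2-N5 triple bond had begun to form. The forecaster pictured two stages along the path, sulfur-carbon stretching and then carbon-oxygen cleavage. The forecaster judged the products to be high in energy, so the transition state should sit late. The forecaster inferred the height of the barrier from the heating that rings of this kind should need to fragment.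

Now to the path, with two conventions on the board. What follows is electronic energy at B3LYP-D3(BJ)/def2-SVP in the gas phase wherever nothing else is named, with each barrier counted from the minimum at the reactant end of the path. By bond order is meant the Wiberg bond order in the IAO basis.

Where does the transition state lie? The transition state comes at 48% of the stretch of the path in which the bonds change. There we watch C2-O3 and S4-C8: at 48% of the stretch of the path in which the bonds change the electronic energy at B3LYP-D3(BJ)/def2-SVP in the gas phase is 33.4 kcal/mol above the minimum at the reactant end of the path, with C2-O3 at 2.05 Å (bond order 0.27), S4-C8 at 2.18 Å (0.53).

For the height of the climb we write a 33.4 kcal/mol barrier in electronic energy above the minimum at the reactant end of the path at B3LYP-D3(BJ)/def2-SVP in the gas phase. Right beside it stands a 40.9 kcal/mol barrier in electronic energy above the minimum at the reactant end of the path at ωB97M-V/def2-TZVP//B3LYP-D3(BJ)/def2-SVP in the gas phase.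

The blind forecast of 33.0 kcal/mol for the barrier in electronic energy above the minimum at the reactant end of the path at B3LYP-D3(BJ)/def2-SVP in the gas phase lies 0.4 kcal/mol under the calculated value and counts as a hit. On the position of the saddle point, the blind forecast that the transition state would be late holds: judged by how far the bond changes have come, the transition state is late.

Do C2-O3 and S4-C8 change together, or one after the other? C2-O3 reaches half of its change at 32% of the stretch of the path in which the bonds change, and S4-C8 reaches half of its change at 48% of that stretch. At the transition state, C2-O3 is further along than S4-C8. The blind forecast that S4-C8 would change before C2-O3 along the path does not hold: along the path S4-C8 lags behind C2-O3. For the shape of the whole path, the forecast that the path would run in two stages does not hold: along the path the bonds change in one stage.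

Then we read C2-O3 and S4-C8 again: at 98% of the stretch of the path in which the bonds change the electronic energy at B3LYP-D3(BJ)/def2-SVP in the gas phase is 18.8 kcal/mol above the minimum at the reactant end of the path, with C2-O3 at 2.49 Å (bond order 0.02), S4-C8 at 2.70 Å (0.11).

At 98% of that stretch the path is not yet at its end: the energy there lies 10.8 kcal/mol above the minimum at the product end of the path. The calculation gives a reaction energy of 8.0 kcal/mol in electronic energy between the minima at the two ends of the path at B3LYP-D3(BJ)/def2-SVP in the gas phase. On the same geometries the more reliable ωB97M-V/def2-TZVP gives this step a reaction energy of +17.0 kcal/mol.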